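`N[C:4](O)=[CH2:3].C[C:8](=O)[NH2:6]`

Two small molecules stand on the left, and the groups at their reacting atoms can be read straight from the drawing. In the amino enol, C4 bears an amino group and a hydroxyl group and is doubly bonded to C3, a methylene end. In acetamide, C8 bears a methyl group and a carbonyl oxygen and is singly bonded to N6, the amide nitrogen: `N[C:4](O)=[CH2:3].C[C:8](=O)[NH2:6]>>C[C:8](=O)[C:4](N)(O)[CH2:3][NH2:6]`. In this step a carbon-carbon bond forms, a carbon-nitrogen bond forms, a carbon-nitrogen bond breaks and a carbon-carbon double bond becomes a single bond; the steps of its class, steps that start from two molecules, taken from a public data set and computed anew, all share this pattern of bonds between the same elements. The sorting looks at the changing bonds and at which of them share an atom, at nothing beyond in the molecules; the members hold up to 10 non-hydrogen atoms.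

The step splits acetamide at C8-N6 and adds the two parts across the double bond of the enol. C8-N6 breaks. N6 goes to the methylene end, where the new N6-C3 bond forms, and C8 goes to C4, where the new C8-C4 bond forms. C4-C3 drops to a single bond. At the saddle point the reacting atoms C3, C4, C8 and N6 form a ring of four atoms. In the product `C[C:8](=O)[C:4](N)(O)[CH2:3][NH2:6]`, C8 is a ketone carbon, C4 bears the amino group, the hydroxyl group, the acetyl group and C3, and C3 is a methylene carbon bearing N6 as a primary amino group.

Both barriers are electronic energies in the gas phase, counted from the separated molecules, on geometries from B3LYP-D3(BJ)/def2-SVP. The barrier of this step: 62.9 kcal/mol at B3LYP/def2-SVP; 56.1 kcal/mol at B3LYP-D3(BJ)/def2-SVP; the move, -6.8 kcal/mol. The class's own record, 217 steps computed alike: a median move of -7.1 kcal/mol, eight of ten from -9.3 kcal/mol to -5.9 kcal/mol: this step lies inside that span. In eight of ten or more of these steps the class's median, added to the barrier at B3LYP/def2-SVP, gave the barrier at B3LYP-D3(BJ)/def2-SVP to within 2.2 kcal/mol: on a next step of the class computed alike allow for that much. 6.8 kcal/mol is this step's miss with nothing added, 0.3 kcal/mol its miss with the median added (62.9 kcal/mol gives 55.8 kcal/mol, against 56.1 kcal/mol at B3LYP-D3(BJ)/def2-SVP); the second is within the allowance. This step is one of the 217 steps counted.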